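The bonds to be broken in `FC(F)[C:8]1=[CH:1][C@@H:9]2[CH:3]=[CH:11][C@H:10]1[CH2:4][CH2:7]2>>FC(F)[c:8]1[cH:1][cH:9][cH:3][cH:11][cH:10]1.[CH2:4]=[CH2:7]` are C9-C7 and C10-C4, and no new bond has to join two atoms that are apart in the reactant. As drawn, from left to right, this step is a retro-Diels-Alder loss of an alkene from a bicyclooctadiene to an arene. The reactant is built on a six-membered ring of C8, C1, C9, C3, C11 and C10. A two-carbon bridge of C4 and C7 spans that ring from C10 to C9. C9 and C10 are the bridgehead carbons; each carries one hydrogen and each is drawn as a stereocentre. C4 and C7 are methylene carbons. The difluoromethyl group stands on C8, which is bonded to C10, while C1 carries a hydrogen and is bonded to C9. The product side has two separate molecules. One is difluoromethylbenzene, `FC(F)[c:8]1[cH:1][cH:9][cH:3][cH:11][cH:10]1`, whose ring consists of those six carbons. The other is ethene, `[CH2:4]=[CH2:7]`, made of C4 and C7, where C4-C7 rises to a double bond. C9-C1, C9-C3, C8-C10 and C10-C11 are drawn single in the reactant, C1-C8 and C11-C3 are drawn double, and all six are ring bonds of the arene in the product. The geometries come from B3LYP-D3(BJ)/def2-SVP and stay the same at both levels; all energies are electronic energies in the gas phase; a reaction energy is the difference between the separate, relaxed molecules of the two sides. For this step the calculation gives a reaction energy of 0.2 kcal/mol at M06-2X/def2-TZVP and of 3.3 kcal/mol at ωB97M-V/def2-TZVP, a shift of +3.1 kcal/mol. Over 149 counted steps of this class, the median shift is +3.3 kcal/mol and eight of ten fall between +2.9 kcal/mol and +3.8 kcal/mol; this step is among those counted and lies inside that span. For a further step of this class, the class's rule gives its reaction energy at ωB97M-V/def2-TZVP as the one at M06-2X/def2-TZVP plus 3.3 kcal/mol, with a margin of 0.5 kcal/mol, as far as that span reaches from the median; such a margin covers the move from one level to the other and says nothing of the error left at the second. Worked on this step, 0.2 kcal/mol plus 3.3 kcal/mol makes 3.5 kcal/mol; the calculation at ωB97M-V/def2-TZVP has 3.3 kcal/mol, 0.2 kcal/mol away, inside the margin.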